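A: In `CC(=O)c1ccc([C@:9]2(C)[CH2:2][CH:5]=[N:4]2)cc1>>CC(=O)c1ccc(/[C:9](C)=[N:4]\[CH:5]=[CH2:2])cc1` the one bond that has to break is C2-C9, and no pair of atoms that was apart becomes bonded. Among the atoms that stay joined, C2-C5 rises to a double bond, N4-C9 rises to a double bond, and C5-N4 drops to a single bond.

B: What sits on those atoms?

A: The four-membered ring runs C9, C2, C5, N4. C9 carries a methyl group and a benzene ring with an acetyl group para to it, and it has no hydrogen. C2 is a methylene, C5 holds one hydrogen, and N4 holds none. In the product, C2 is a terminal methylene on C5, and N4 links C5 to C9. The step drawn here, read from left to right, is a four-electron ring opening of a 1-azetine.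

B: Then the questions are these. How far has C2-C9 stretched at the transition state? Have the other bonds moved with it, or do they wait? Does the path stop at an intermediate?

A: The calculation goes from a C2-C9 distance of 1.57 Å at the reactant end of the path to a C2-C9 distance of 2.17 Å at the transition state.

B: And how far has that bond come in terms of bonding, beside the others?

A: Charges are IAO charges and bond orders are Wiberg bond orders in the IAO basis, at B3LYP-D3(BJ)/def2-SVP. The breaking bond shows a bond order of 0.51 for C2-C9 at the transition state, and C2-C9 stands at 50% of its change in bond order. For the others, the saddle point has a bond order of 1.31 for C2-C5, a bond order of 1.26 for N4-C9 and a bond order of 1.62 for C5-N4. The saddle point is central. The path has a single stage.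

B: Does either end of the breaking bond take up charge on the way to that point?

A: The methylene end has a charge of -0.29 e on C2 at the reactant end of the path and a charge of -0.36 e on C2 at the transition state. The quaternary end has a charge of 0.15 e on C9 at the reactant end of the path and a charge of 0.20 e on C9 at the transition state.

B: Now the energy. How high is the saddle point above the ring, and how much does the answer depend on the functional and basis set?

A: Energies are given in electronic energy with zero-point energy at ωB97M-V/def2-TZVP//B3LYP-D3(BJ)/def2-SVP in the gas phase, unless something else is named, and a barrier is counted from the minimum at the reactant end of the path. The barrier in electronic energy with zero-point energy above the minimum at the reactant end of the path in the gas phase, always with the saddle point and the minima on both sides as optimised at B3LYP-D3(BJ)/def2-SVP, comes to 30.4 kcal/mol at B3LYP-D3(BJ)/def2-SVP, 30.9 kcal/mol at B3LYP-D3(BJ)/6-31G(d), 28.7 kcal/mol at B3LYP-D3(BJ)/def2-TZVP, 34.6 kcal/mol at M06-2X/def2-TZVP and 35.2 kcal/mol at ωB97M-V/def2-TZVP.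

B: Does a continuum medium move that barrier?

A: Going from the gas phase to the SMD (solvation model based on density) continuum model of acetonitrile at B3LYP-D3(BJ)/def2-SVP, in electronic energy, moves the barrier, counted from the reactant at its lowest located minimum, by 0.5 kcal/mol, which counts as about the same. Going from the gas phase to the SMD (solvation model based on density) continuum model of toluene at B3LYP-D3(BJ)/def2-SVP, in electronic energy, moves the barrier, counted from the reactant at its lowest located minimum, by 0.7 kcal/mol, which counts as about the same.

B: Where does the open chain end up relative to the ring?

A: The step ends with a reaction energy of -3.6 kcal/mol in electronic energy with zero-point energy between the minima at the two ends of the path at ωB97M-V/def2-TZVP//B3LYP-D3(BJ)/def2-SVP in the gas phase.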